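`CC[C:1](C1CC1)=[O+:8][BH3-:7]`

Ethyl and cyclopropyl groups sit on the carbon C1 in `CC[C:1](C1CC1)=[O+:8][BH3-:7]>>CC[C@@H:1](C1CC1)[O:8][BH2:7]`. In the reactant, C1 is doubly bonded to the oxygen O8, which carries a formal positive charge and is joined to the boron B7. B7 carries a formal negative charge, the hydrogen H7 and two further hydrogens. This reactant is the adduct of ethyl cyclopropyl ketone and borane. The carbons next to C1 are the methylene carbon of the ethyl group and a ring carbon of the cyclopropyl group, which bears one hydrogen. In this step H7 passes from boron to carbon: B7-H7 breaks, the new bond H7-C1 forms, and C1-O8 drops to a single bond. In the product, C1 bears the former H7 and is a stereocentre, drawn with one configuration, while O8 and B7 carry no formal charge, and B7 bears two hydrogens. Of this reaction's class 33 reactions are computed by us and summarised on a card (the numbers of one class's reactions, counted together); each is, as drawn, a hydride shift from boron to carbon in the Lewis adduct of a borane and a carbonyl compound; they all start from the adduct of an aldehyde whose formyl group stands on a saturated carbon or an aromatic ring, or a ketone, and borane or dimethylborane, and have their barrier counted from that adduct, not from the free reactants. The level is ωB97M-V/def2-TZVP//B3LYP-D3(BJ)/def2-SVP in the gas phase, the energies are electronic, and a barrier counts from the minimum at the reactant end of the path. Half of the card's barriers lie under 13.2 kcal/mol, half over it; the middle eight tenths reach from 10.3 kcal/mol to 14.2 kcal/mol. For a member left out, the estimate by the others' median lies 1.3 kcal/mol from its calculated barrier on the mean; it comes within two kcal/mol for 82% of the members. The estimate for this reaction is 13.3 kcal/mol: the median of the members beside it. Computed, this reaction's barrier comes to 12.9 kcal/mol. Of the card's barriers eight in ten fill a range, and this one lies inside it. The estimate missed by 0.4 kcal/mol, too high; that is smaller than the card's mean error of 1.3 kcal/mol. At the saddle point, H7-C1: between 1.92 Å and 2.11 Å in eight of ten of the card's reactions, 1.99 Å by the card's estimate, 1.97 Å in the calculation; B7-H7: between 1.24 Å and 1.26 Å in eight of ten of the card's reactions, 1.25 Å by the card's estimate, 1.25 Å in the calculation.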